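`C[C:8](=[CH2:5])[CH2:9][O:6][S@:7](=O)c1cccc([N+](=O)[O-])c1`

Five atoms make up the ring here: C5, C8, C9, O6 and S7. The reaction as drawn is `C[C:8](=[CH2:5])[CH2:9][O:6][S@:7](=O)c1cccc([N+](=O)[O-])c1>>C[C:8]([CH2:5][S:7](=O)(c1cccc([N+](=O)[O-])c1)=[O:6])=[CH2:9]`.

The step drawn here, read from left to right, is a [2,3] rearrangement of an allyl sulfinate to an allyl sulfone.

Reading the drawing: on the left, the chain runs from the methylene end C5, through its double bond to C8, then on to C9, O6 and S7. C8 also carries a methyl group. S7 holds a second, doubly bonded oxygen and a benzene ring with a nitro group meta to sulfur. On the right, C5 is bonded to S7 and O6 has lost its link to C9. So one bond forms, C5-S7, and one breaks, C9-O6. The rest of the ring reorganises as well: C8-C9 rises to a double bond, C5-C8 drops to a single bond, and O6-S7 rises to a double bond.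

Open questions. Do C5-S7 and C9-O6 change in step, or does one go first? Where between reactant and product does the saddle point lie? As C9-O6 stretches, where does the charge go? And how high is the climb?

Geometry comes first. The optimised saddle point has 2.54 Å for C5-S7 and 2.10 Å for C9-O6 at the transition state. For scale, the reactant has C9-O6 measuring 1.44 Å at the reactant end of the path, and the product has C5-S7 measuring 1.84 Å at the product end of the path.

Now the progress of each bond. By bond order is meant the Wiberg bond order in the IAO basis, by charge the IAO charge, at B3LYP-D3(BJ)/def2-SVP. C5-S7 has covered 28% of the way to its product bond order at the transition state, and C9-O6 has covered 63% of the way to its product bond order. The saddle point carries a bond order of 0.21 for C5-S7 and a bond order of 0.34 for C9-O6. At the transition state, C5-S7 is less advanced than C9-O6, and along the path C9-O6 changes before C5-S7.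

The other three ring bonds are in motion at that point too, with a bond order of 1.41 for C8-C9 at the transition state, a bond order of 1.48 for C5-C8 and a bond order of 1.01 for O6-S7.

For the position along the path, on average the two forming and breaking bonds stand at 46% of their change in bond order, and this is a central transition state. As for the shape of the path, the path has a single stage.

On to the charge question, starting with the oxygen leaving C9. The calculation has -0.57 e on O6 at the reactant end of the path and -0.75 e on O6 at the transition state. On the sulfur next to it, there is 1.24 e on S7 at the reactant end of the path and 1.44 e on S7 at the transition state.

That leaves the energies. Unless the sentence names something else, read every energy as free energy (harmonic, 1 atm) at ωB97M-V/def2-TZVP on geometries from B3LYP-D3(BJ)/def2-SVP in the gas phase and every barrier as measured from the reactant at its lowest located minimum. For this step the calculation gives a barrier of 35.7 kcal/mol at ωB97M-V/def2-TZVP//B3LYP-D3(BJ)/def2-SVP in the gas phase, in free energy (harmonic, 1 atm), above the reactant at its lowest located minimum.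

What about a continuum medium in place of vacuum? At B3LYP-D3(BJ)/def2-SVP, in electronic energy, the SMD (solvation model based on density) continuum model of acetonitrile in place of the gas phase lowers the barrier, counted from the reactant at its lowest located minimum, by 2.2 kcal/mol.

And where does the step end? The path finishes at the product with a reaction energy of -10.1 kcal/mol at ωB97M-V/def2-TZVP//B3LYP-D3(BJ)/def2-SVP in the gas phase, in free energy (harmonic, 1 atm), between the reactant and the product, each at its lowest located minimum.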